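The lactone `C[C@@H:9]1[CH:6]=[C:3](C(F)(F)F)[CH2:8][O:1][C:7]1=O` is a six-membered ring with one stereocentre, C9, which bears a methyl group and is bonded to the carbonyl carbon C7 and to the alkene carbon C6. The other alkene carbon, C3, bears a trifluoromethyl group and is bonded to the methylene carbon C8. C8 is bonded to the ring oxygen O1, and O1 is bonded to C7, which completes the ring. With labels the structure reads `C[C@@H:9]1[CH:6]=[C:3](C(F)(F)F)[CH2:8][O:1][C:7]1=O`. For carbon dioxide to leave, two bonds break: C9-C7 and C8-O1. The atoms C7 and O1 depart with the carbonyl oxygen as `O=[C:7]=[O:1]`, and O1-C7 rises to a double bond. The four carbons C9, C6, C3 and C8 stay joined as a diene: C9-C6 rises to a double bond, C3-C8 rises to a double bond, and C6-C3 drops to a single bond.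

Both paths change the same bonds, and they part at the C9-C6 double bond of the product, which is E on one path and Z on the other. The E-alkene path, `C[C@@H:9]1[CH:6]=[C:3](C(F)(F)F)[CH2:8][O:1][C:7]1=O>>C/[CH:9]=[CH:6]/[C:3](C(F)(F)F)=[CH2:8].O=[C:7]=[O:1]`, ends in the diene `C=C(/C=C/C)C(F)(F)F`; the Z-alkene path, `C[C@@H:9]1[CH:6]=[C:3](C(F)(F)F)[CH2:8][O:1][C:7]1=O>>C/[CH:9]=[CH:6]\[C:3](C(F)(F)F)=[CH2:8].O=[C:7]=[O:1]`, ends in the diene `C=C(/C=C\C)C(F)(F)F`.

The forecaster reasoned that the emerging diene would be held in an s-cis arrangement with C9 and C8 still tethered to the departing fragment. On the E-alkene path the methyl group would point outward, away from C3 and its trifluoromethyl group. On the Z-alkene path it would have to point inward, which the forecaster mistakenly took to mean toward that same group; in the s-cis diene an inward methyl faces the C8 methylene instead. The forecaster argued that the supposed close contact with the trifluoromethyl group would already be present at the transition state. The forecaster thought that the ester and trifluoromethyl groups would play the same part on both paths. The forecaster expected that the E-alkene path would have the lower barrier, and it guessed a definite figure for the gap between the two.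

Unless something else is named, an energy here is an electronic energy at ωB97M-V/def2-TZVP on geometries from B3LYP-D3(BJ)/def2-SVP in the gas phase, and a barrier is counted from the reactant at its lowest located minimum. The blind forecast that the E-alkene path would have the lower barrier holds: the barrier in electronic energy above the reactant at its lowest located minimum at ωB97M-V/def2-TZVP//B3LYP-D3(BJ)/def2-SVP in the gas phase on the E-alkene path, 45.4 kcal/mol, is lower than that on the Z-alkene path, 52.5 kcal/mol. On the size of the gap, the blind forecast of 5.0 kcal/mol for the gap by which the E-alkene path would lie below the other, both barriers taken in electronic energy above the reactant at its lowest located minimum at ωB97M-V/def2-TZVP//B3LYP-D3(BJ)/def2-SVP in the gas phase, came out 2.1 kcal/mol too small. The E-alkene path is favoured over the Z-alkene path, of the paths computed, and the barrier in electronic energy above the reactant at its lowest located minimum at ωB97M-V/def2-TZVP//B3LYP-D3(BJ)/def2-SVP in the gas phase of the E-alkene path lies 7.1 kcal/mol below that of the Z-alkene path.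

The question now is how far C9-C7 and C8-O1 have come at each saddle point. By bond order is meant the Wiberg bond order in the IAO basis, at B3LYP-D3(BJ)/def2-SVP. The breaking bonds measure 1.87 Å for C9-C7 and 2.05 Å for C8-O1 at the E-alkene transition state. On the other path, the same two bonds measure 1.84 Å for C9-C7 and 2.10 Å for C8-O1 at the Z-alkene transition state. Which of the two bonds has changed the more at each saddle point? At the E-alkene transition state, C8-O1 is further along than C9-C7, and at the Z-alkene transition state, C8-O1 is further along than C9-C7. Where do the saddle points lie between reactant and products? The transition state is central in both paths. And how do the two paths compare in overall progress? The two paths are about the same in the mean share of their change in bond order that the two breaking bonds have made and the synchronicity, all at the transition state. For the carbon-oxygen bond that breaks, C8-O1 at the E-alkene transition state, 2.05 Å, is shorter than that bond at the Z-alkene transition state, 2.10 Å.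

Past the saddle points lie the separated diene and carbon dioxide of each path. There, the reaction energy in electronic energy between the separate, relaxed molecules of the two sides at ωB97M-V/def2-TZVP//B3LYP-D3(BJ)/def2-SVP in the gas phase on the Z-alkene path, 2.3 kcal/mol, is higher than that on the E-alkene path, 0.2 kcal/mol. The method behind the geometries has its own pair of barriers: the barrier in electronic energy above the reactant at its lowest located minimum at B3LYP-D3(BJ)/def2-SVP in the gas phase on the E-alkene path, 40.2 kcal/mol, is lower than that on the Z-alkene path, 47.0 kcal/mol.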